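What happens to the bonds and to the energy in the step `C[Si](C)(C)[C:8]1=[CH:4][O:7][C:5]1(C)C>>C[Si](C)(C)[C:8](=[C:5](C)C)[CH:4]=[O:7]`?

O7-C5 has to break. The other three ring bonds stay, with changed order: O7-C4 rises to a double bond, C8-C5 rises to a double bond, and C4-C8 drops to a single bond. The step drawn here, read from left to right, is a four-electron ring opening of a 2H-oxete.

The reactant is a ring of four atoms. C8 carries the trimethylsilyl group, C5 carries two methyl groups, and C4 carries one hydrogen, with O7 bonded to both C4 and C5. For what comes next, by bond order is meant the Wiberg bond order in the IAO basis, by charge the IAO charge, at B3LYP-D3(BJ)/def2-SVP. The questions are these: how far has O7-C5 stretched at the transition state, how far has each bond order moved there, which end of the breaking bond takes up electrons, how high is the barrier, and where does the step end?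

The optimised structures have O7-C5 measuring 1.50 Å at the reactant end of the path and O7-C5 measuring 2.09 Å at the transition state. Turning from distance to bonding at the saddle point, the calculation shows O7-C5 with a bond order of 0.39, O7-C4 with a bond order of 1.42 and C8-C5 with a bond order of 1.18. The ring also holds C4-C8 with a bond order of 1.46. O7-C5 stands at 60% of its change in bond order. The transition state is late, and along the path the bonds change in one stage.

Charges at the two ends of the breaking bond speak to the electrons. The oxygen end shows -0.38 e on O7 at the reactant end of the path and -0.48 e on O7 at the transition state. The carbon end shows 0.27 e on C5 at the reactant end of the path and 0.29 e on C5 at the transition state.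

What remains is the energy. Read every energy as electronic energy at ωB97M-V/def2-TZVP on geometries from B3LYP-D3(BJ)/def2-SVP in the gas phase unless the sentence names something else, and every barrier as measured from the reactant at its lowest located minimum. How high is the climb to this saddle point? The calculation gives a barrier above the reactant at its lowest located minimum, in electronic energy at ωB97M-V/def2-TZVP//B3LYP-D3(BJ)/def2-SVP in the gas phase that comes to 27.4 kcal/mol. Where does the step end? The path closes with a reaction energy between the reactant and the product, each at its lowest located minimum, in electronic energy at ωB97M-V/def2-TZVP//B3LYP-D3(BJ)/def2-SVP in the gas phase that comes to -12.6 kcal/mol.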